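How much does the barrier of this step differ from one level of theory to the next?

Let us take it patiently, and start with the two molecules as drawn. `[cH:3]1[cH:11][n:2][n:1][cH:4][n:9]1` is a six-membered ring of three nitrogens and three carbons. Each ring carbon carries a hydrogen. C4 stands between N1 and N9, and C11 stands between N2 and C3. The second partner, `CC(=O)O[CH:7]=[C:10](C)C`, is an alkene: C7 carries a hydrogen and, through an oxygen, the acetoxy group, while C10 carries two methyl groups. The whole step as drawn is `[cH:3]1[cH:11][n:2][n:1][cH:4][n:9]1.CC(=O)O[CH:7]=[C:10](C)C>>CC(=O)O[C@@H:7]1[C@H:4]2[N:1]=[N:2][C@H:11]([CH:3]=[N:9]2)[C:10]1(C)C`. As drawn, from left to right, this step is a Diels-Alder reaction of an azine with an alkene.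

Now read across the arrow. C11-C10 forms and C4-C7 forms, so two new bonds join the partners. C10-C7 drops to a single bond. N2-N1 rises to a double bond, and C3-N9 rises to a double bond.

The saddle point and the minima on both sides were optimised at B3LYP-D3(BJ)/def2-SVP, and every other level is a single point on those same structures. So what does each of the five other levels do to the barrier, and by how much? What barrier does each one give? And what reaction energy stands beside it? Read every energy as electronic energy at B3LYP-D3(BJ)/def2-SVP in the gas phase unless the sentence names something else, and every barrier as measured from the separated molecules.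

We go through the names in order, one functional after another, and one basis set after another within a functional. To begin, in electronic energy in the gas phase, the change from B3LYP-D3(BJ)/def2-SVP to B3LYP-D3(BJ)/6-31G(d)//B3LYP-D3(BJ)/def2-SVP moves the barrier, counted from the separated molecules, by 0.1 kcal/mol, which counts as about the same. Next in line, in electronic energy in the gas phase, the change from B3LYP-D3(BJ)/def2-SVP to M06-2X/6-311+G(d,p)//B3LYP-D3(BJ)/def2-SVP moves the barrier, counted from the separated molecules, by 0.2 kcal/mol, which counts as about the same. Staying with that functional and taking its other basis set, in electronic energy in the gas phase, the change from B3LYP-D3(BJ)/def2-SVP to M06-2X/def2-TZVP//B3LYP-D3(BJ)/def2-SVP raises the barrier, counted from the separated molecules, by 3.6 kcal/mol. Then comes a new name: in electronic energy in the gas phase, the change from B3LYP-D3(BJ)/def2-SVP to PBE0-D3(BJ)/def2-TZVP//B3LYP-D3(BJ)/def2-SVP moves the barrier, counted from the separated molecules, by 0.3 kcal/mol, which counts as about the same. Last, in electronic energy in the gas phase, the change from B3LYP-D3(BJ)/def2-SVP to ωB97M-V/def2-TZVP//B3LYP-D3(BJ)/def2-SVP raises the barrier, counted from the separated molecules, by 3.3 kcal/mol.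

With the shifts in hand, we can turn to the barriers themselves, in the same order of levels, with the geometry's own level at the head. One set of structures, the saddle point and the minima on both sides as optimised at B3LYP-D3(BJ)/def2-SVP, gives a barrier in electronic energy above the separated molecules in the gas phase of 18.4 kcal/mol at B3LYP-D3(BJ)/def2-SVP, 18.3 kcal/mol at B3LYP-D3(BJ)/6-31G(d), 18.6 kcal/mol at M06-2X/6-311+G(d,p), 22.0 kcal/mol at M06-2X/def2-TZVP, 18.7 kcal/mol at PBE0-D3(BJ)/def2-TZVP and 21.7 kcal/mol at ωB97M-V/def2-TZVP.

The last question concerns the product, `CC(=O)O[C@@H]1[C@@H]2N=C[C@@H](N=N2)C1(C)C`, with its two new bonds in place. The step has a reaction energy of -11.4 kcal/mol at B3LYP-D3(BJ)/def2-SVP in the gas phase, in electronic energy, between the separate, relaxed molecules of the two sides, and with the first single point it has a reaction energy of -12.7 kcal/mol at B3LYP-D3(BJ)/6-31G(d)//B3LYP-D3(BJ)/def2-SVP in the gas phase, in electronic energy, between the separate, relaxed molecules of the two sides. The next two single points show a reaction energy of -17.0 kcal/mol at M06-2X/6-311+G(d,p)//B3LYP-D3(BJ)/def2-SVP in the gas phase, in electronic energy, between the separate, relaxed molecules of the two sides and a reaction energy of -13.3 kcal/mol at M06-2X/def2-TZVP//B3LYP-D3(BJ)/def2-SVP in the gas phase, in electronic energy, between the separate, relaxed molecules of the two sides. The remaining two show a reaction energy of -16.0 kcal/mol at PBE0-D3(BJ)/def2-TZVP//B3LYP-D3(BJ)/def2-SVP in the gas phase, in electronic energy, between the separate, relaxed molecules of the two sides and a reaction energy of -16.9 kcal/mol at ωB97M-V/def2-TZVP//B3LYP-D3(BJ)/def2-SVP in the gas phase, in electronic energy, between the separate, relaxed molecules of the two sides.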